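Which bonds have to be made and broken in `CO/[CH:3]=[CH:1]/[CH:9]=[CH2:4].O=[N+]([O-])/[CH:2]=[CH:6]/C(F)(F)F>>CO[C@H:3]1[CH:1]=[CH:9][CH2:4][C@H:2]([N+](=O)[O-])[C@H:6]1C(F)(F)F`? Two bonds form, C4-C2 and C3-C6, and nothing breaks outright. C1-C3, C4-C9 and C2-C6 each drop to a single bond, and C9-C1 rises to a double bond. The step drawn here, read from left to right, is a Diels-Alder reaction.

Now look at what sits on those atoms. C3 carries the methoxy group, C2 the nitro group and C6 the trifluoromethyl group. Read the product and you find a six-membered ring, running C3, C1, C9, C4, C2, C6, with its one double bond at C9-C1.

Where was the saddle point found? The calculation located it at B3LYP-D3(BJ)/def2-SVP, as an exo transition state whose reacting atoms form a ring of six, and the minima on both sides were optimised at that level too. Each other level you meet today is a single point on those geometries.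

So what is open? How high is the barrier at the geometry's own level? How far does the number shift at M06-2X/def2-TZVP, and how far at ωB97X-D/def2-TZVP? And what is the reaction energy at each of them?

One convention before any energy: what follows is electronic energy at B3LYP-D3(BJ)/def2-SVP in the gas phase, with each barrier counted from the separated molecules, wherever nothing else is named.

Take the shifts in turn, and ask what the move to the first single-point level does. From B3LYP-D3(BJ)/def2-SVP to M06-2X/def2-TZVP//B3LYP-D3(BJ)/def2-SVP the barrier, counted from the separated molecules, rises by 7.0 kcal/mol; both barriers are in electronic energy in the gas phase. And the move to the second? From B3LYP-D3(BJ)/def2-SVP to ωB97X-D/def2-TZVP//B3LYP-D3(BJ)/def2-SVP the barrier, counted from the separated molecules, rises by 9.9 kcal/mol; both barriers are in electronic energy in the gas phase.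

What are the barriers themselves, then? One set of structures, the saddle point and the minima on both sides as optimised at B3LYP-D3(BJ)/def2-SVP, gives a barrier in electronic energy above the separated molecules in the gas phase of 4.7 kcal/mol at B3LYP-D3(BJ)/def2-SVP, 11.7 kcal/mol at M06-2X/def2-TZVP and 14.6 kcal/mol at ωB97X-D/def2-TZVP.

Now turn to the step as a whole, from the two separate reactants to `CO[C@H]1C=CC[C@H]([N+](=O)[O-])[C@H]1C(F)(F)F`. The calculation starts you off with a reaction energy of -46.7 kcal/mol at B3LYP-D3(BJ)/def2-SVP in the gas phase, in electronic energy, between the separate, relaxed molecules of the two sides. Next in your notes comes a reaction energy of -44.8 kcal/mol at M06-2X/def2-TZVP//B3LYP-D3(BJ)/def2-SVP in the gas phase, in electronic energy, between the separate, relaxed molecules of the two sides. The third line there is a reaction energy of -43.8 kcal/mol at ωB97X-D/def2-TZVP//B3LYP-D3(BJ)/def2-SVP in the gas phase, in electronic energy, between the separate, relaxed molecules of the two sides.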